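`C[O:9][CH:2](C)[NH:7][CH3:5]`

Start with the ring of four atoms in which the bonds change at the saddle point: C2, N7, C5 and O9, the reacting atoms of this step, `C[O:9][CH:2](C)[NH:7][CH3:5]>>[H]/[N:7]=[CH:2]\C.C[O:9][CH3:5]`. The bonds that change in this step: a carbon-oxygen bond forms, a carbon-nitrogen bond breaks, a carbon-oxygen bond breaks and a carbon-nitrogen single bond becomes a double bond; the members of its class, steps that start from one molecule, drawn from two public data sets and recomputed here, share this pattern. The sorting looks at the changing bonds and at which of them share an atom, at nothing beyond in the molecule; the members hold up to 10 non-hydrogen atoms.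

The reactant `[CH3:5][NH:7][CH:2](C)[O:9]C` is a single open-chain molecule of six non-hydrogen atoms, with no formal charge on any atom. Its central carbon C2 carries four different substituents: a hydrogen, a methyl group, the oxygen O9 and the nitrogen N7. O9 bears a methyl group beside C2, and N7 bears a hydrogen and the methyl carbon C5 beside C2. C5 and O9 start out unbonded, linked through N7 and C2. The methyl carbon C5 changes partner: C5-N7 breaks and C5-O9 forms. On C2, C2-O9 breaks and C2-N7 rises to a double bond. One molecule gives two. The imine `[H]/[N:7]=[CH:2]\C` is new in its double bond, with C2 now bearing a hydrogen and a methyl group and N7 a hydrogen. Dimethyl ether `C[O:9][CH3:5]` is new in its oxygen O9, which now bears two methyl carbons, C5 among them.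

In this class one molecule passes through the saddle point; level, geometries and harmonic frequencies: B3LYP-D3(BJ)/def2-SVP, gas phase; both barriers count from the minimum at the reactant end of the path. Zero-point energy is what a molecule's vibrations keep at absolute zero; a barrier takes in its change from starting point to saddle point. With zero-point energy the barrier of this step reads 89.8 kcal/mol, in electronic energy 93.4 kcal/mol: they differ by the correction, -3.6 kcal/mol. In the 134 steps counted for this class the median correction is -3.2 kcal/mol, four in five from -4.0 kcal/mol to -2.3 kcal/mol; this step's correction lies inside that range. With only the electronic barrier of a further step in hand: take off 3.2 kcal/mol, keep 0.9 kcal/mol as margin; at least four of five counted steps lay inside. Here: 93.4 kcal/mol less 3.2 kcal/mol leaves 90.2 kcal/mol, against 89.8 kcal/mol computed: 0.4 kcal/mol apart, inside the margin.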